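`[N:3]([CH2:6][c:2]1cc(ccc1O)Br)([CH2:5]c1ccco1)[C:4]([N:1](C)C)=[O:7]`

Beside the bond C4-N3 stand, on the carbon side, the carbonyl oxygen O7 and the nitrogen N1 with its pair of methyl groups. On the nitrogen side stand the methylene carbons C5 and C6. C5 leads to a furan ring, joined at the ring carbon next to the ring oxygen. C6 leads to C2 of a benzene ring, where a hydroxyl group sits on the ring carbon bonded to C2 and a bromine atom sits across the ring from that hydroxyl group. The whole molecule reads `[N:3]([CH2:6][c:2]1cc(ccc1O)Br)([CH2:5]c1ccco1)[C:4]([N:1](C)C)=[O:7]`.

The motion is a turn around the bond from carbon to nitrogen of a urea. The atom C4 is bonded to O7, N1 and N3, and N3 is bonded to C4, C5 and C6, which gives the turn a carbonyl group on one end and two arms on the other. The source of energies and coordinates is a neural network potential named OrbMol v2.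

The drawing leaves several questions open. Which arm lies beside O7 at each end of the turn? Where do the arms stand midway? Does N3 fold as the bond turns? What happens to the bonds at C4? Do the neighbouring groups stay still? What does the passage cost in energy?

C5 and C6 trade places: C5 is on the side of O7 in the starting form, C6 in the final form. The torsion angles follow each arm in turn. The torsion angle O7-C4-N3-C5 is about 10° in the starting form, 74° at the top of the barrier and about 155° in the final form. The torsion angle O7-C4-N3-C6 runs from about -140° in the starting form to -56° at the top of the barrier and to about -10° in the final form. At the top of the barrier C5 and C6 straddle the carbonyl plane and lean toward O7.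

The nitrogen comes next. The sum of the three bond angles at N3 is 352° in the starting form, about 340° at the top of the barrier and 358° in the final form. The bonds at C4 follow. C4-N3 moves from 1.39 Å through 1.44 Å at the top of the barrier to 1.38 Å. C4-N1 passes from 1.38 Å in the starting form to 1.36 Å at the top of the barrier and to 1.40 Å in the final form. C4-O7 keeps the value 1.22 Å from start to end.

The turn also reaches beyond these atoms. A turn about N1-C4 comes with the motion. The group joined through N3-C6 turns as well. The torsion angle C4-N3-C6-C2 reads 71° at the top of the barrier, against about 110° in the starting form and about 135° in the final form.

OrbMol v2 aims to copy ωB97M-V/def2-TZVPD. The energies complete the account of this path. Gas-phase electronic energy is meant, measured from the first minimum. The path passes over a saddle point 9.2 kcal/mol above the start. A single initial conformer stands behind the barrier. The step ends 2.2 kcal/mol above its start. From the final form, the same saddle point stands at 7.0 kcal/mol for the reverse step. Just one of the two paths over the top was calculated.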